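Let us begin at the reactant end of the path, before any bond has started to change, with the whole step in front of you: `FC(F)(F)Oc1ccccc1[C:8]1=[CH:1][C:5](=[O:6])[C:3](=[O:4])[O:2]1>>FC(F)(F)Oc1ccccc1[C:8]([CH:1]=[C:5]=[O:6])=[O:2].[C-:3]#[O+:4]`. The step drawn here, read from left to right, is a loss of carbon monoxide from a furan-2,3-dione to an alpha-oxoketene.

What do you have on the left? The reactant is built on a five-membered ring with one oxygen atom in it. Walk round that ring and you meet O2, C3, C5, C1 and C8, and then O2 again. C3 carries O4 as a carbonyl oxygen and is bonded to O2 on one side and to C5 on the other. C5 carries O6 as a second carbonyl oxygen, so the two carbonyl carbons are bonded to each other. C1 bears a hydrogen and is joined to C8 by a double bond.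

What else sits on or next to the reacting atoms? C8 bears a benzene ring, and that benzene ring has a trifluoromethoxy group on the carbon next to the one bonded to C8. C1 has its hydrogen, and C3 and C5 have their carbonyl oxygens and nothing further.

And on the right? You find two molecules. One is carbon monoxide, made of C3 and O4. The other is an open chain, the ketene: C8 still bears the benzene ring, is now a ketone carbon with O2 as its oxygen, and is linked to C1, which is linked to C5, which carries O6.

Which bonds have to change to get from the left side to the right? Two bonds break, O2-C3 and C3-C5. These are the two ring bonds at C3, so the ring opens and C3 departs with O4. No bond forms between atoms that were apart in the reactant. The remaining changes are changes of order. O2-C8 rises to a double bond, and so does C5-C1. C1-C8 drops to a single bond. C3-O4 is drawn as a double bond in the reactant and as a triple bond in carbon monoxide.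

Counted from the minimum at the reactant end of the path, the energies are electronic, at B3LYP-D3(BJ)/def2-SVP in the gas phase; how far a bond has come is measured by the share made of its change in Wiberg bond order from end to end of the path. The barrier comes to 28.8 kcal/mol, the reaction energy to +18.3 kcal/mol. The saddle point has O2-C3 at 2.06 Å (bond order 0.25) and C3-C5 at 2.06 Å (bond order 0.37). The 158 steps of its class, computed alike, have a median of 69% for how far the two breaking bonds have come at the saddle point, and eight of ten lie between 65% and 74%; here it is 66% on the mean: this step lies at the lower edge of that span, within a point of its end. Up to a reaction energy of +18.8 kcal/mol, their median, these steps make up the less uphill half, with saddle points at a median of 67%; the other half at 72%: in this class the bonds have come less far at the saddle points of the less uphill steps; this step is of the less uphill half. Taken class by class, 87 classes computed alike: the classes' saddle points lie at a median of 27% in the third with the most downhill median reaction energies (-107.9 kcal/mol to -31.5 kcal/mol), 39% in the middle third, 51% in the third at the uphill end (-9.5 kcal/mol to +39.7 kcal/mol); this step's class, at +18.8 kcal/mol, belongs to the last third; for related steps textbooks know this direction, the more downhill the earlier the saddle point, as the Hammond postulate. Of every 100 steps of this step's class 78 have the bond in O2-C3's place further along at the saddle point, 0 the one in C3-C5's place, and in 22 the two are level or no call can be made; in this step O2-C3 is the further along. A next step of this step's class has 5 points to allow for around the class's median: eight of ten or more of its steps keep within that; less far the less uphill that next step is. On the same geometries the more reliable ωB97M-V/def2-TZVP gives this step a reaction energy of +11.2 kcal/mol. At ωB97M-V/def2-TZVP the median reaction energy for this step's class would be about +12 kcal/mol in place of +18.8 kcal/mol.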